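`COC(OC)[N+:6]([B-:4](Cl)(Cl)[CH2:8][CH:2]=[CH2:5])=[CH2:3]`

Boron B4 carries two chlorines and an allyl group, held through its methylene carbon C8, while nitrogen N6 carries a dimethoxymethyl group and a methylene carbon C3 by a double bond, and a boron-nitrogen bond joins B4 to N6: `COC(OC)[N+:6]([B-:4](Cl)(Cl)[CH2:8][CH:2]=[CH2:5])=[CH2:3]>>COC(OC)[N:6]([B:4](Cl)Cl)[CH2:3][CH2:5][CH:2]=[CH2:8]`. The step drawn here, read from left to right, is a transfer of the allyl group from boron to the imine carbon within the adduct of an allylborane with an imine, over a ring of six, giving an aminoborane. In the reactant, N6 bears a formal positive charge and B4 a formal negative one. The allyl group has C8 at one end, the methine carbon C2 in the middle, and the terminal methylene carbon C5 at the other end, double-bonded to C2. Between reactant and product, a new bond C5-C3 forms and C8-B4 breaks. N6-C3 and C5-C2 each drop to a single bond, and C2-C8 rises to a double bond. At the saddle point, C3, N6, B4, C8, C2 and C5 form a ring of six atoms that lie roughly as in the boat form of cyclohexane. The product has no formal charges: N6 is bonded to the dichloroboron group, the dimethoxymethyl group and a four-carbon chain running C3, C5, C2, C8, with C8 as its terminal methylene carbon. The barriers told here are electronic energies, all at B3LYP-D3(BJ)/def2-SVP; every structure stays as optimised in the gas phase; a solvent model changes the energy alone; a barrier is counted from the reactant at its lowest located minimum. The barrier of this step is 12.1 kcal/mol in the gas phase, 13.6 kcal/mol in a conductor-like polarizable continuum model of acetonitrile: a change of +1.5 kcal/mol. Looking at all 192 counted steps of this class, the same change of medium shifts the barrier by +2.0 kcal/mol in the median, and by +1.1 kcal/mol to +3.1 kcal/mol in eight of ten; this step belongs to those counted and lies within that span. When a further step of the class is taken up, the barrier in the conductor-like model of acetonitrile is estimated as the one in the gas phase plus 2.0 kcal/mol; that estimate has a margin of 1.1 kcal/mol (so far does the span reach from its median); the margin takes up the spread of the shift: how near a continuum model comes to a real solvent is another matter; with 1.1 kcal/mol of margin on 2.0 kcal/mol, eight cases of ten share the sign of the shift, while its size runs from +1.1 kcal/mol to +3.1 kcal/mol: which way is settled, how far is not. With this step's own numbers the rule reads 12.1 kcal/mol plus 2.0 kcal/mol, or 14.1 kcal/mol, and the calculation in the conductor-like model of acetonitrile has 13.6 kcal/mol, and that leaves 0.5 kcal/mol, inside the margin; had nothing been added, 1.5 kcal/mol would lie between the two.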